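`[CH:1]#[N+:8][NH-:6].Clc1ccccc1C[C:7]#[CH:5]`

Good morning, everyone; start with what sits on the reacting atoms. In the partner on the left, C1 carries one hydrogen and a triple bond to N8, N8 carries the formal positive charge, and N6, bonded to N8, carries one hydrogen and the formal negative charge. In the alkyne partner, C5 is the terminal carbon with one hydrogen, and C7, triply bonded to C5, carries a methylene group. That methylene links C7 to a benzene ring, and the ring carbon next to that link bears a chlorine. You can read all of this in the step as drawn: `[CH:1]#[N+:8][NH-:6].Clc1ccccc1C[C:7]#[CH:5]>>Clc1ccccc1C[c:7]1[cH:1][n:8][nH:6][cH:5]1`.

The step drawn here, read from left to right, is a 1,3-dipolar cycloaddition of a nitrile imine to an alkyne.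

You can see two bonds form, C1-C7 and N6-C5. Notice that they join the two ends of the three-atom chain C1, N8, N6 to the two carbons of the alkyne. Walk round the new ring in the product and you pass C7, C1, N8, N6 and C5, five atoms in all. C1, C5 and N6 each keep their hydrogen, and N8 bears none. The methylene stays on C7, so the benzene ring and its chlorine hang from the new ring by that one link. Both formal charges are gone from the drawing of the product.

You need the ground rules for the numbers. What follows is electronic energy at B3LYP-D3(BJ)/def2-SVP in the gas phase, with each barrier counted from the complex of the two partners, wherever nothing else is named. Bond orders are Wiberg bond orders in the IAO basis.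

Keep your eye on the gaps C1-C7 and N6-C5. 2% of the way along the stretch of the path in which the bonds change, the electronic energy at B3LYP-D3(BJ)/def2-SVP in the gas phase lies 7.1 kcal/mol above the complex of the two partners; C1-C7 measures 2.60 Å (bond order 0.07), N6-C5 measures 2.59 Å (0.07).

Where does the transition state lie? 22% of the stretch of the path in which the bonds change lies before the transition state.

And how far have the two forming bonds come there? Early or late is judged here by the bond orders: on average the two forming bonds have come 18% of their way at the transition state (early under 40%, late over 60%), which makes it early; the place on the way, in per cent of the stretch, is a second measure.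

How high does that transition state stand? The calculation gives a barrier of 11.0 kcal/mol above the complex of the two partners, in electronic energy at B3LYP-D3(BJ)/def2-SVP in the gas phase. Beside it stands a barrier of 12.9 kcal/mol above the complex of the two partners, in electronic energy at ωB97M-V/def2-TZVP//B3LYP-D3(BJ)/def2-SVP in the gas phase.

The path runs in one stage.

Now look once again at C1-C7 and N6-C5. 49% of the way along the stretch of the path in which the bonds change, the electronic energy at B3LYP-D3(BJ)/def2-SVP in the gas phase lies 5.9 kcal/mol below the complex of the two partners; C1-C7 measures 1.94 Å (bond order 0.68), N6-C5 measures 2.11 Å (0.60). From the point at 49% of that stretch the energy has 98.1 kcal/mol yet to fall to the minimum at the product end of the path. The step has a reaction energy that comes to -104.0 kcal/mol between the minima at the two ends of the path, in electronic energy at B3LYP-D3(BJ)/def2-SVP in the gas phase.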